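`COC(C[CH:5]=[O+:3][BH-:8](C)C)OC`

The bond to make is H8-C5 and the bond to break is B8-H8, in this reaction: `COC(C[CH:5]=[O+:3][BH-:8](C)C)OC>>COC(C[CH2:5][O:3][B:8](C)C)OC`. As drawn, from left to right, this step is a hydride shift from boron to carbon in the Lewis adduct of a borane and a carbonyl compound.

Each side of the drawing holds one molecule. On the left stands an aldehyde, bound through its carbonyl oxygen O3 to the boron atom B8. C5 is the carbonyl carbon, and it carries one hydrogen and a methylene group. That methylene group links C5 to an acetal carbon, which bears two methoxy groups and one hydrogen. B8 has four neighbours: two methyl groups, H8 and O3. The drawing puts a formal negative charge on B8 and a formal positive charge on O3.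

On the right stands a borinic ester with no formal charges. H8 passes from B8 to C5, and C5-O3 drops to a single bond. C5 is now a methylene carbon, with the former H8 and its original hydrogen beside the chain's other methylene group and O3. B8 has three neighbours, namely its two methyl groups and O3. O3 links B8 to C5, at the end of a chain that has the acetal carbon at its far end.

The energies are electronic, in the gas phase; both levels are run on one set of geometries, from B3LYP-D3(BJ)/def2-SVP; by reaction energy is meant the difference between the reactant and the product, each at its lowest located minimum. The reaction energy of this step is -49.0 kcal/mol at M06-2X/def2-TZVP, -46.2 kcal/mol at ωB97M-V/def2-TZVP; that is a shift of +2.8 kcal/mol. Within the class, over 253 counted steps, shifts run from +1.8 kcal/mol to +2.6 kcal/mol in eight cases of ten, with a median of +2.2 kcal/mol; this step, one of those counted, lies over that span. On a further step of the class, its reaction energy at M06-2X/def2-TZVP plus 2.2 kcal/mol stands for the one at ωB97M-V/def2-TZVP, give or take 0.4 kcal/mol, as far as that span reaches from the median; the margin is on the shift between the two levels alone, not on how accurate either level is. On this step: -49.0 kcal/mol plus 2.2 kcal/mol gives -46.8 kcal/mol; the value computed at ωB97M-V/def2-TZVP is -46.2 kcal/mol; the difference, 0.6 kcal/mol, is outside the margin.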